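Bonds to make and break in `C[C:2](=O)[O:5]/[C:3](C)=[CH:1]\[C:9](c1cccc(Cl)c1)=[O:4]>>C[C:2](=O)[O:4]/[C:9](c1cccc(Cl)c1)=[CH:1]\[C:3](C)=[O:5]`: O4-C2 forms, O5-C2 breaks. As drawn, from left to right, this step is a 1,5-shift of an acyl group between the two oxygens of an enol ester of a 1,3-dicarbonyl compound. The reactant is a neutral open-chain molecule whose one ring is a benzene ring. Its backbone is the five-atom chain O5, C3, C1, C9, O4. O5 is the ester oxygen: it joins C3 to the acetyl carbon C2, and C2 also carries a methyl group and its own carbonyl oxygen. C3 carries a methyl group and is double-bonded to C1, the one backbone carbon with a hydrogen. C1 is singly bonded to C9, the ketone carbon, which holds O4 as its carbonyl oxygen and bears the benzene ring, with chlorine meta to the point of attachment. As drawn, O5 and C9 are cis across the C1-C3 double bond. C2 is the atom that changes partners: its methyl group and carbonyl oxygen stay on it, and its only bonds that change are those to O5 and O4. The backbone reorganises with it: C9-C1 rises to a double bond, C3-O5 rises to a double bond, O4-C9 drops to a single bond, and C1-C3 drops to a single bond. In the product, O4 is the ester oxygen, on C9, which keeps the benzene ring; O5 is a ketone oxygen on C3, which keeps its methyl group; and O4 and C3 are cis across the new C9-C1 double bond. Geometries from B3LYP-D3(BJ)/def2-SVP; on them electronic energies in the gas phase, barriers from the reactant at its lowest located minimum. This step's barrier reads 12.0 kcal/mol at B3LYP-D3(BJ)/def2-SVP and 13.7 kcal/mol at ωB97M-V/def2-TZVP, a move by +1.7 kcal/mol. Over 160 steps of the class, computed alike, that change has a median of +1.8 kcal/mol; its middle eight tenths run from +1.0 kcal/mol to +2.9 kcal/mol: this step lies inside that span. Add the class's median to a barrier at B3LYP-D3(BJ)/def2-SVP: in eight of ten or more of these steps the sum lay within 1.1 kcal/mol of the barrier at ωB97M-V/def2-TZVP; on a next step of the class allow for as much. Held against this step: the sum, 13.8 kcal/mol, lies 0.1 kcal/mol from the barrier at ωB97M-V/def2-TZVP, 13.7 kcal/mol: inside the allowance.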